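`C[C:7]#[CH:8].C1CC1[S:1][OH:6]>>C/[CH:7]=[CH:8]/[S@:1](C1CC1)=[O:6]`

`C[C:7]#[CH:8].Clc1cccc([S:1][OH:6])c1>>C/[CH:7]=[CH:8]/[S@:1](c1cccc(Cl)c1)=[O:6]`

The two reactions shown share their class: either one, taken from left to right as drawn, is a syn addition of a sulfenic acid to an alkyne over five centres, giving the vinyl sulfoxide.

The single change between the two structures is the group on S1: a cyclopropyl ring in the cyclopropyl member and a 3-chlorophenyl ring in the 3-chlorophenyl member. On the left-hand side of each reaction stand two separate molecules. One is the alkyne, with a triple bond between C7 and C8, a methyl group on C7 and a hydrogen on C8. The other is the sulfenic acid, in which S1 carries the group and a single bond to O6, and O6 carries H6. On the right-hand side stands one molecule, the vinyl sulfoxide. It has two bonds that the left-hand side lacks, C7-H6 and C8-S1, and the O6-H6 bond is gone. C7-C8, triple on the left, is drawn double on the right, and the sulfur-oxygen bond, single on the left, is drawn double on the right. All of this is the same in both members. On each side the changed group is bonded directly to S1, and none of its own atoms has a bond that changes. In the 3-chlorophenyl member the chlorine stands meta to the ring carbon bonded to S1.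

Only the medium changes; the reaction energies stay electronic and at B3LYP-D3(BJ)/def2-SVP; the four numbers rest on the structures optimised in the gas phase; lower means more negative or less positive, and a lower member is named only where the two differ by more than 1.0 kcal/mol; either member's reaction energy is a difference between the separate, relaxed molecules of the two sides: right-hand side less left-hand side.

The cyclopropyl member's reaction energy in the gas phase amounts to -26.3 kcal/mol, the 3-chlorophenyl member's to -22.9 kcal/mol, so that the cyclopropyl member lies 3.4 kcal/mol lower.

Taken in a conductor-like polarizable continuum model of toluene, the reaction energy is -25.4 kcal/mol in the cyclopropyl member's case and -21.9 kcal/mol in the 3-chlorophenyl member's: the cyclopropyl member is lower in reaction energy by 3.5 kcal/mol.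

The difference, the 3-chlorophenyl member's reaction energy less the cyclopropyl member's, is what a formal exchange would cost or give: the 3-chlorophenyl member's reaction forwards together with the cyclopropyl member's backwards.

From the gas phase to the conductor-like model of toluene, +0.9 kcal/mol is the shift of the cyclopropyl member's reaction energy and +1.0 kcal/mol that of the 3-chlorophenyl member's; the difference between the two changes by 0.1 kcal/mol, from +3.4 kcal/mol to +3.5 kcal/mol.

The count for this class covers 279 pairs built from 200 reactions: this change of medium shifts a reaction energy by 0.6 kcal/mol and the difference within a pair by 0.3 kcal/mol, median sizes; in eight pairs out of ten the difference changes by at most 0.5 kcal/mol; a lower member is named in the gas phase in 191 pairs; in the conductor-like model of toluene that member stays lower in 181, gives way in none, and the call is too close in 10; this pair was itself counted for the class.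

If a pair is a new one of this class, no correction is applied: the difference in the gas phase is taken over in the conductor-like model of toluene, and eight times out of ten that misses by 0.5 kcal/mol or less; in 181 of the 191 ranked pairs the lower member stays the same; single reaction energies are shifted at least twice as much, 0.6 kcal/mol against 0.3 kcal/mol in the median; whether the continuum model is right in itself, these counts do not say.

For this pair the rule is off by 0.1 kcal/mol, a miss within the 0.5 kcal/mol that covers eight pairs in ten; the cyclopropyl member stays the lower member, in the gas phase and in the conductor-like model of toluene.

How often such an estimate holds was counted on some computed cases of the class; for further cases it may hold less often.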